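Start with the isopropyl member as drawn: `CC(C)/[CH:1]=[N+:5](/C)[CH2-:8].C[C:9]#[CH:3]>>CC(C)[C@H:1]1[N:5](C)[CH2:8][C:9](C)=[CH:3]1`. The azomethine ylide `[CH2-:8]/[N+:5](C)=[CH:1]\C(C)C` has a positive nitrogen, N5, which bears a methyl group. N5 is doubly bonded to C1 and singly bonded to C8, a methylene end with a formal negative charge. C1 carries a hydrogen and the isopropyl group. In propyne, `[CH:3]#[C:9]C`, C3 is the terminal carbon and C9 bears the methyl group. The other member starts from `[CH2-:8]/[N+:5](C)=[CH:1]\c1ccc(F)cc1`, where a 4-fluorophenyl ring stands on C1 and nothing else differs. The varied group therefore sits directly on an atom that gains a bond. C1-C3 forms and C8-C9 forms, so a ring of five atoms closes through C1, N5, C8, C9 and C3. C1-N5 drops to a single bond, and the triple bond of propyne ends as a double bond.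

From the structures alone, the forecaster expected the two members to part at C1. It reasoned that the aryl ring would spread negative charge from C1 into the ring and would steady the separated ylide. It expected that conjugation to be largely lost as C1 pyramidalized on the way to the transition state. The forecaster argued that this loss would penalise the aryl ylide, and it expected a somewhat lower filled orbital there as well. The forecaster thought the isopropyl group would raise the filled orbital of its ylide, and it judged that this ylide should be the more reactive. The forecaster concluded that the isopropyl member would have the lower barrier, and it guessed a size for the gap between the two.

Here the level is ωB97M-V/def2-TZVP//B3LYP-D3(BJ)/def2-SVP in the gas phase, energies are told in electronic energy and a barrier is measured from the separated molecules, save where something else is named. The blind forecast that the isopropyl member would have the lower barrier holds: the barrier in electronic energy above the separated molecules at ωB97M-V/def2-TZVP//B3LYP-D3(BJ)/def2-SVP in the gas phase for the isopropyl member, 2.3 kcal/mol, is lower than that for the 4-fluorophenyl member, 3.9 kcal/mol. On the size of the gap, the blind forecast of 3.0 kcal/mol for the gap by which the isopropyl member would lie below the other, both barriers taken in electronic energy above the separated molecules at ωB97M-V/def2-TZVP//B3LYP-D3(BJ)/def2-SVP in the gas phase, came out 1.4 kcal/mol too large, which counts as a hit.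

Swapping the ring on C1 for the isopropyl group, the calculation finds that the barrier in electronic energy above the separated molecules at ωB97M-V/def2-TZVP//B3LYP-D3(BJ)/def2-SVP in the gas phase of the isopropyl member lies 1.6 kcal/mol below that of the 4-fluorophenyl member.

What does each transition state look like? Charges are IAO charges and bond orders are Wiberg bond orders in the IAO basis, at B3LYP-D3(BJ)/def2-SVP. The varied group stands on C1. The bond to ask about next is C1-C3, and beside it C8-C9 at the methylene end. How far has each of them come in the two members? The optimised structures show that C1-C3 and C8-C9 are about equally far along at the transition state of the isopropyl member. Turning to the other member, C8-C9 and C1-C3 are about equally far along at the transition state of the 4-fluorophenyl member. Along the path, the transition state is early in both members. Set beside each other, the two members are about the same in the mean share of their change in bond order that the two forming bonds have made, the charge on C1, the charge on C3, the charge on C9 and the synchronicity, all at the transition state.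

Where does the step end? At the close of the ring, the reaction energy in electronic energy between the separate, relaxed molecules of the two sides at ωB97M-V/def2-TZVP//B3LYP-D3(BJ)/def2-SVP in the gas phase for the 4-fluorophenyl member, -85.0 kcal/mol, is higher than that for the isopropyl member, -86.2 kcal/mol.

One atom remains to look at: C8, the methylene end, joined through N5 to the carbon that bears the varied group. The charge on C8 at the transition state of the 4-fluorophenyl member, -0.28 e, is more positive than that at the transition state of the isopropyl member, -0.33 e.

Does the charge on C8 at the transition state go along with the barrier in this pair?

In this pair the lower barrier in electronic energy above the separated molecules at ωB97M-V/def2-TZVP//B3LYP-D3(BJ)/def2-SVP in the gas phase goes with the more negative charge on C8 at the transition state.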